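What is the barrier of the step `C1CC1[N+:7](=[CH2:3])[O-:2].CC[C:4](C)=[CH2:1]>>CC[C@@:4]1(C)[O:2][N:7](C2CC2)[CH2:3][CH2:1]1`, and how many numbers can one saddle point carry?

C3-C1 and O2-C4 are the two bonds to be made. C3 is the methylene carbon of the nitrone, double-bonded to N7, and C1 is the methylene end of the alkene. O2 is the formally negative oxygen on the formally positive N7, and C4 is the alkene carbon that bears the methyl and ethyl groups. No atom parts from another in the drawing: C3-N7 drops to a single bond, and C1-C4 drops to a single bond. N7 also carries a cyclopropyl ring, drawn unchanged on both sides. The product ring holds five atoms, in the order O2, N7, C3, C1, C4.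

The step drawn here, read from left to right, is a 1,3-dipolar cycloaddition of a nitrone to an alkene.

At the saddle point the reacting atoms form a ring of five atoms, and the approach is exo, with methyl as the reference group.

Three things are open. How high does the saddle point stand above the two starting molecules? How far does that number move when the level of theory changes on the same structures? And what does a continuum solvent do to it?

Energies are given in electronic energy at ωB97M-V/def2-TZVP//B3LYP-D3(BJ)/def2-SVP in the gas phase and a barrier is counted from the separated molecules, unless something else is named. For this saddle point the calculation finds a 15.7 kcal/mol barrier at ωB97M-V/def2-TZVP//B3LYP-D3(BJ)/def2-SVP in the gas phase, in electronic energy, above the separated molecules.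

Now the level of theory. One set of structures, the saddle point and the minima on both sides as optimised at B3LYP-D3(BJ)/def2-SVP, gives a barrier in electronic energy above the separated molecules in the gas phase of 10.9 kcal/mol at B3LYP-D3(BJ)/def2-SVP, 10.2 kcal/mol at B3LYP-D3(BJ)/6-31G(d), 15.0 kcal/mol at B3LYP-D3(BJ)/def2-TZVP, 10.3 kcal/mol at PBE0-D3(BJ)/def2-SVP and 15.7 kcal/mol at ωB97M-V/def2-TZVP.

How far does each level stand from the one that produced the geometry? Set against B3LYP-D3(BJ)/def2-SVP, B3LYP-D3(BJ)/6-31G(d)//B3LYP-D3(BJ)/def2-SVP moves the barrier, counted from the separated molecules, by 0.7 kcal/mol: the two values count as about the same; both barriers are in electronic energy in the gas phase. The next pair runs on the same structures: set against B3LYP-D3(BJ)/def2-SVP, B3LYP-D3(BJ)/def2-TZVP//B3LYP-D3(BJ)/def2-SVP raises the barrier, counted from the separated molecules, by 4.1 kcal/mol; both barriers are in electronic energy in the gas phase. These structures serve a third pair as well: set against B3LYP-D3(BJ)/def2-SVP, PBE0-D3(BJ)/def2-SVP//B3LYP-D3(BJ)/def2-SVP moves the barrier, counted from the separated molecules, by 0.6 kcal/mol: the two values count as about the same; both barriers are in electronic energy in the gas phase.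

Last, the medium changes around the reacting pair. The barrier, counted from the separated molecules, rises by 1.9 kcal/mol on the way from the gas phase into a conductor-like polarizable continuum model of acetonitrile, at B3LYP-D3(BJ)/def2-SVP, in electronic energy. A second treatment comes next: the barrier, counted from the separated molecules, rises by 1.7 kcal/mol on the way from the gas phase into the SMD (solvation model based on density) continuum model of acetonitrile, at B3LYP-D3(BJ)/def2-SVP, in electronic energy. A further solvent completes the series: the barrier, counted from the separated molecules, rises by 1.4 kcal/mol on the way from the gas phase into the SMD (solvation model based on density) continuum model of toluene, at B3LYP-D3(BJ)/def2-SVP, in electronic energy.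

Where does the step lead? The step has a reaction energy of -24.3 kcal/mol at B3LYP-D3(BJ)/def2-SVP in the gas phase, in electronic energy, between the minima at the two ends of the path. It also has a reaction energy of -30.1 kcal/mol at ωB97M-V/def2-TZVP//B3LYP-D3(BJ)/def2-SVP in the gas phase, in electronic energy, between the minima at the two ends of the path.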